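I begin with what the forecaster had. It saw the structures, the bonds that change, the level and the medium. It saw no number of the calculation. I take the drawing first: `F[C:8](=[CH2:6])[CH:4]=[O:7].CCO[C:5](C)=[CH2:3]>>CCO[C@@:5]1(C)[O:7][CH:4]=[C:8](F)[CH2:6][CH2:3]1`. As drawn, from left to right, this step is a hetero-Diels-Alder reaction of a heterodiene with an alkene. Partner A is `[CH2:6]=[C:8](F)[CH:4]=[O:7]`, which bears C4, C6, O7 and C8, and partner B is `[CH2:3]=[C:5](C)OCC`, which bears C3 and C5.

Let me read the atoms one at a time. In partner A, C6 is a methylene end, double-bonded to C8. C8 carries the fluorine and is joined to C4. C4 carries one hydrogen and has a double bond to O7. The chain therefore runs C6, C8, C4, O7. In partner B, C3 is a methylene end, double-bonded to C5. C5 carries a methyl group and an ethoxy group.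

Now the product. Two bonds form: C6-C3 and O7-C5. The ring closes through O7, C4, C8, C6, C3 and C5, so it has six atoms. C8-C4 rises to a double bond. C6-C8 drops to a single bond. C4-O7 drops to a single bond, and so does C3-C5. C5 ends up bonded to O7, the ethoxy oxygen, the methyl carbon and C3.

What did the forecaster make of this? The forecaster reasoned that the ethoxy push on C5 and the pull of the carbonyl would polarise the step. It expected one event with C6-C3 forming well ahead of O7-C5. The forecaster argued that C3 would attack C6 while C5 stayed away from O7. It thought the fluorine on C8 would make C6 more electrophilic and lower the barrier slightly. The forecaster judged that the methyl group on C5 would lengthen the contact to O7. It guessed a free-energy barrier from the complex and a length for each of the two forming bonds. The forecaster concluded that the transition state would be early.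

I turn to the calculation and start at the saddle point, with the new carbon-carbon bond. The optimised structure has C6-C3 at 1.85 Å at the transition state. The forecast of 2.05 Å for C6-C3 was 0.20 Å too long. Now the oxygen end of the ring. The same structure has O7-C5 at 3.08 Å. The forecast of 2.65 Å for O7-C5 was 0.43 Å too short. And where do these two contacts finish? The path closes with C6-C3 at 1.53 Å at the product end of the path and O7-C5 at 1.45 Å.

How far have the bonds come at the saddle point? I need a measure for that. The bond orders are of Wiberg's kind, in the IAO basis and the charges are IAO charges, at B3LYP-D3(BJ)/def2-SVP. The forming pair shows C6-C3 with a bond order of 0.60 at the transition state and O7-C5 with a bond order of 0.08. Along partner A I read C8-C4 with a bond order of 1.30, C6-C8 with a bond order of 1.29 and C4-O7 with a bond order of 1.56. On partner B I read C3-C5 with a bond order of 1.32. Now the same question as a share of the whole change. C6-C3 stands at 59% of its change in bond order. O7-C5 stands at 9% of its change in bond order. On average the two forming bonds stand at 34% of their change in bond order. The blind forecast that the transition state would be early holds: the transition state is early.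

Next I follow the charge. Partner B has given up 0.37 e of charge at the transition state, and partner A has taken up 0.37 e of charge at the transition state. O7 carries a charge of -0.39 e on O7 at the reactant end of the path, then a charge of -0.54 e on O7 at the transition state. C3 carries a charge of -0.37 e on C3 at the reactant end of the path, then a charge of -0.29 e on C3 at the transition state. Which orbital pair stands closer? The gap from the HOMO of partner B to the LUMO of partner A at B3LYP-D3(BJ)/def2-SVP, 3.7 eV, is smaller than the gap from the HOMO of partner A to the LUMO of partner B at B3LYP-D3(BJ)/def2-SVP, 8.5 eV.

Now I need energies. Here the level is ωB97X-D/def2-SVP//B3LYP-D3(BJ)/def2-SVP in the gas phase, energies are told in free energy (harmonic, 1 atm) and a barrier is measured from the complex of the two partners, save where something else is named. I take the cost of reshaping first. Partner A needs 16.6 kcal/mol of electronic energy to distort partner A into its transition-state shape at B3LYP-D3(BJ)/def2-SVP in the gas phase. Partner B needs 15.1 kcal/mol of electronic energy to distort partner B into its transition-state shape at B3LYP-D3(BJ)/def2-SVP in the gas phase. Set against these stands an electronic interaction energy of -21.0 kcal/mol between the two distorted partners at the transition state at B3LYP-D3(BJ)/def2-SVP in the gas phase. Where does the step finish? The path closes with a reaction energy that comes to -24.9 kcal/mol between the minima at the two ends of the path, in free energy (harmonic, 1 atm) at ωB97X-D/def2-SVP//B3LYP-D3(BJ)/def2-SVP in the gas phase.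

That leaves the climb itself. With the saddle point and the minima on both sides kept as optimised at B3LYP-D3(BJ)/def2-SVP, the barrier in free energy (harmonic, 1 atm) above the complex of the two partners in the gas phase comes to 18.4 kcal/mol at B3LYP-D3(BJ)/def2-SVP, 21.9 kcal/mol at M06-2X/6-31G(d), 23.6 kcal/mol at M06-2X/def2-TZVP, 21.8 kcal/mol at ωB97X-D/6-311+G(d,p) and 21.1 kcal/mol at ωB97X-D/def2-SVP. The blind forecast of 19.0 kcal/mol for the barrier in free energy (harmonic, 1 atm) above the complex of the two partners at ωB97X-D/def2-SVP//B3LYP-D3(BJ)/def2-SVP in the gas phase was 2.1 kcal/mol too low.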